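The forecaster thought at once of a ring opening tied to a methyl shift. Let us put the structures on the board and retrace that. The reactant is `[H]/N=[C:2]1\[N:4](O)[CH:1]1[CH3:5]`, a ring of three atoms, C1, C2 and N4. The methyl carbon C5 sits on C1, a hydroxyl group on N4, and C2 carries an imine nitrogen outside the ring. The product is `[H]/N=[C:2](\[CH:1]=[N:4]/O)[CH3:5]`, an open chain. Between the two pictures C2-N4 breaks, C5-C1 breaks and C5-C2 forms, and in the drawing C1-N4 rises to a double bond. The reacting atoms C1, C2, N4 and C5 make up a ring of four atoms at the transition state.

The forecaster reasoned that cutting the ring bond alone would leave C2 short of electrons and N4 with a pair to spare. It reasoned that the methyl group would carry its bonding pair toward C2, and that N4 would hand its pair back into a double bond to C1. In the forecaster's view the imine on C2 and the hydroxyl on N4 should both help with that polarisation.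

On the barrier, the forecaster argued that a neutral molecule with a methyl group migrating as a neutral unit should pay for it. It expected the opening of the small ring, the imine next door and the new carbon-nitrogen double bond to give some of that cost back.

On the geometry, the forecaster pictured the ring opening running ahead of the shift. The ring bond should be beyond any bonding distance, and the methyl group should bridge C1 and C2 with its old bond stretched but not released. Weighing the two changes, the forecaster judged that the transition state would be central.

Now we turn to what the calculation gives, geometry before energy. The saddle point shows 1.85 Å for C5-C1 and 2.46 Å for C2-N4 and 2.15 Å for C5-C2 at the transition state. For the electronic side we need a convention: charges are IAO charges and bond orders are Wiberg bond orders in the IAO basis, at B3LYP-D3(BJ)/def2-SVP on the data set's geometries. We then find a C2-N4 bond order of 0.21 at the transition state and a C5-C1 bond order of 0.51. Beside these the calculation gives a C5-C2 bond order of 0.34 and a C1-N4 bond order of 1.43. On how far each has changed: C2-N4 stands at 82% of its change in bond order, and C5-C1 stands at 50% of its change in bond order. For the forming bond, C5-C2 stands at 33% of its change in bond order. Over all three, the three forming and breaking bonds have made 55% of their change in bond order on average. On the ring bond against the old methyl bond: at the transition state, C2-N4 is further along than C5-C1. The charges the calculation gives are 0.24 e on C2 at the transition state and -0.34 e on N4, with -0.38 e on C5.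

Next, how high is the saddle point? A word on convention: energies are given in electronic energy at B3LYP-D3/TZVP in the gas phase, unless something else is named, and a barrier is counted from the reactant as the data set optimised it on its own. The saddle point and the energies, at B3LYP-D3/TZVP, come from the RGD1 data set, which assigned the saddle point to this reaction with a trained classifier and reports no path followed from it at a DFT level; ours, on the data set's geometries, are the bond orders and charges, at B3LYP-D3(BJ)/def2-SVP. The data set lists this step in the opposite direction: the side told here as the reactant is the one that it lists as the product, and the barrier told here is counted from the data set's own energies of the saddle point and of that side. The calculation gives a barrier of 54.3 kcal/mol in electronic energy at B3LYP-D3/TZVP in the gas phase (above the reactant as the data set optimised it on its own). For the two sides of the step it gives a reaction energy of -32.5 kcal/mol in electronic energy at B3LYP-D3/TZVP in the gas phase (between the molecules of the two sides, each as the data set optimised it on its own). For the way back we find a reverse barrier in electronic energy at B3LYP-D3/TZVP in the gas phase (above the product as the data set optimised it on its own) that comes to 86.8 kcal/mol.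

That leaves the verdicts, item by item. On the height of the barrier: the blind forecast of 43.0 kcal/mol for the barrier in electronic energy at B3LYP-D3/TZVP in the gas phase (above the reactant as the data set optimised it on its own) lies 11.3 kcal/mol under the calculated value. On the old methyl bond: the blind forecast of 1.95 Å for C5-C1 at the transition state is 0.10 Å longer than the calculated value and counts as a hit. On the ring bond: the forecast of 2.25 Å for C2-N4 is 0.21 Å shorter than the calculated value. On the look of the saddle point: the blind forecast that the transition state would be central holds: this is a central transition state.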